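`C[S@@:6](=[O:4])[C@:1](C)(C=O)[CH3:3]`

Start with the drawing, and trust nothing else yet. C1 carries the sulfur S6, a methyl group, a carbonyl group and the carbon C3, which is itself a methyl group with one of its hydrogens called H3 here. S6 carries O4 and its own methyl group. The reaction as drawn is `C[S@@:6](=[O:4])[C@:1](C)(C=O)[CH3:3]>>C[S:6][OH:4].C[C:1](C=O)=[CH2:3]`.

The step drawn here, read from left to right, is a sulfoxide syn elimination.

Comparing the two sides, H3-O4 forms, H3-C3 breaks and C1-S6 breaks. C3-C1 rises to a double bond, and S6-O4 drops to a single bond. One product holds S6, O4 and H3 in a single chain; the other keeps the carbonyl group on C1, now beside the new double bond. The saddle point between these two sides has the carbonyl group on C1 turned s-cis to the forming C3-C1 double bond.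

What has to be known before anyone quotes a barrier for this step? How high does the saddle point stand, in which kind of energy, and does the figure move when the kind of energy changes? And where does the path end, measured against its start?

For the energies, the level is ωB97M-V/def2-TZVP//B3LYP-D3(BJ)/def2-SVP in the gas phase and the energies are given in electronic energy, unless something else is named; a barrier is counted from the reactant at its lowest located minimum. For the bare saddle point the calculation finds a barrier in electronic energy above the reactant at its lowest located minimum at ωB97M-V/def2-TZVP//B3LYP-D3(BJ)/def2-SVP in the gas phase that comes to 31.1 kcal/mol.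

Is that the figure to quote? Zero-point energy is the next thing to ask about. Counting it, the step has a barrier in electronic energy with zero-point energy above the reactant at its lowest located minimum at ωB97M-V/def2-TZVP//B3LYP-D3(BJ)/def2-SVP in the gas phase that comes to 27.9 kcal/mol.

The enthalpy of activation is the difference in heat content between the saddle point and the reactant at constant pressure. For this step the calculation reports a barrier in enthalpy above the reactant at its lowest located minimum at ωB97M-V/def2-TZVP//B3LYP-D3(BJ)/def2-SVP in the gas phase that comes to 27.5 kcal/mol.

A sceptic then asks for free energy, and must ask at once how the low modes were treated. With harmonic modes the step carries a barrier in free energy (harmonic, 1 atm) above the reactant at its lowest located minimum at ωB97M-V/def2-TZVP//B3LYP-D3(BJ)/def2-SVP in the gas phase that comes to 28.8 kcal/mol. The Grimme treatment gives a barrier in free energy (low modes after Grimme, 1 atm) above the reactant at its lowest located minimum at ωB97M-V/def2-TZVP//B3LYP-D3(BJ)/def2-SVP in the gas phase that comes to 28.3 kcal/mol.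

And the standard state, which has to be named as well? With the Grimme treatment the step has a barrier in free energy (low modes after Grimme, 1 M) above the reactant at its lowest located minimum at ωB97M-V/def2-TZVP//B3LYP-D3(BJ)/def2-SVP in the gas phase that comes to 28.3 kcal/mol. With harmonic modes it has a barrier in free energy (harmonic, 1 M) above the reactant at its lowest located minimum at ωB97M-V/def2-TZVP//B3LYP-D3(BJ)/def2-SVP in the gas phase that comes to 28.8 kcal/mol.

One question remains: where does the step lead? The step has a reaction energy in electronic energy between the minima at the two ends of the path at ωB97M-V/def2-TZVP//B3LYP-D3(BJ)/def2-SVP in the gas phase that comes to 9.2 kcal/mol. The path also has a reaction energy in electronic energy between the minima at the two ends of the path at B3LYP-D3(BJ)/def2-SVP in the gas phase that comes to -0.4 kcal/mol.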